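On the left of `c1ccc([N+:4](=[CH2:7])[O-:3])cc1.COC[C:1]#[N:6]>>COC[C:1]1=[N:6][CH2:7][N:4](c2ccccc2)[O:3]1`, a phenyl ring sits on N4 and a methoxymethyl group on C1, while C7 is a bare methylene end carrying two hydrogens.

As drawn, from left to right, this step is a 1,3-dipolar cycloaddition of a nitrone to a nitrile.

What are the two molecules? The nitrone `[CH2:7]=[N+:4]([O-:3])c1ccccc1` has N4 double-bonded to C7 and single-bonded to O3; N4 carries a formal positive charge and O3 a formal negative one. The nitrile `COC[C:1]#[N:6]` has a triple bond between C1 and N6, and N6 is the end of its chain, with no other partner.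

What stands on the right? One molecule, `COC[C:1]1=[N:6][CH2:7][N:4](c2ccccc2)[O:3]1`, with no formal charges and a ring of five atoms, running C1, N6, C7, N4, O3 and back to C1.

Which bonds are new? C7-N6 forms, joining the methylene carbon to the nitrile nitrogen. O3-C1 forms as well, joining the nitrone oxygen to the nitrile carbon.

Which bonds are gone? No atom leaves its partner. C7-N4 drops to a single bond, and N6-C1, triple on the left, is a double bond on the right.

By reaction energy is meant the difference between the separate, relaxed molecules of the two sides; the geometries come from B3LYP-D3(BJ)/def2-SVP and stay the same at both levels; the energies are electronic, in the gas phase.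

The reaction energy of this step is -26.4 kcal/mol at B3LYP/def2-SVP, -32.8 kcal/mol at B3LYP-D3(BJ)/def2-SVP, a shift of -6.4 kcal/mol.

For this class (67 counted steps), the shift has its median at -5.8 kcal/mol; -6.9 kcal/mol to -4.8 kcal/mol holds eight of ten; this step is among those counted and lies inside that span.

For a further step in this class, the reaction energy at B3LYP-D3(BJ)/def2-SVP is estimated as the one at B3LYP/def2-SVP less 5.8 kcal/mol, with a margin of 1.1 kcal/mol, that span's farthest reach from its median; that margin is on the change of level alone.

Worked on this step, -26.4 kcal/mol less 5.8 kcal/mol makes -32.2 kcal/mol; at B3LYP-D3(BJ)/def2-SVP the calculation gives -32.8 kcal/mol, a gap of 0.6 kcal/mol, inside the margin.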